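Look at what you have on the board: `COc1cc(C(=O)Nc2ccccc2-c2cn3cc(C[N:1]4CCNCC4)sc3n2)cc(OC)c1OC.CNC(=O)[CH2:8][Cl:7]>>CNC(=O)[CH2:8][N+:1]1(Cc2cn3cc(-c4ccccc4NC(=O)c4cc(OC)c(OC)c(OC)c4)nc3s2)CCNCC1.[Cl-:7]`. Start with N1. It sits in a saturated ring, and you can count three carbon neighbours: two ring carbons and a methylene group that ties it to the fused ring system. The ring's other nitrogen carries a hydrogen and bears no label. Now the chloroacetamide. C8 is a methylene carbon with Cl7 on one side and an amide carbonyl on the other, and the amide nitrogen carries a methyl group. What differs on the right-hand side? N1 has four carbon neighbours and a formal positive charge, and Cl7 stands apart as chloride. Two bonds are at stake: N1-C8 forms and C8-Cl7 breaks. In kind, the step is a halide displacement at carbon by a tertiary amine.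

You now have three questions. What do these two bonds look like at the saddle point, which partner gives electrons there, and how large is the barrier? Take the geometry. The transition state has lengths of 2.01 Å for N1-C8 and 2.38 Å for C8-Cl7 in the transition state. Set that beside the other two pictures: the reactant side has C8-Cl7 measuring 1.79 Å at the reactant end of the path, and the product side has N1-C8 at 1.51 Å at the end of the path. How are the three reacting atoms arranged? The optimised structure has an angle N1-C8-Cl7 of 167° in the transition structure.

Now the bonding. For the next numbers, GFN2-xTB gave both the charges and the Wiberg bond orders. At the transition state you find an N1-C8 bond order of 0.39 at the saddle point beside a C8-Cl7 bond order of 0.45. And the electrons? The substrate has given up charge at the saddle point, and the chloroacetamide has taken up charge at the transition state.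

Last comes the height. A neural network potential named OrbMol v2 gave the geometries and energies. For the energy, barriers count from the complex of the two partners, as gas-phase free energy (low modes after Grimme, 1 atm and 298 K), unless said otherwise. For this step the computation shows a barrier of 43.1 kcal/mol. The barrier rests on one initial conformer. The potential was fitted to ωB97M-V/def2-TZVPD.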